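The bonds to be made and broken can be read off the labelled atoms of the step: `COc1ccccc1[C:4]1=[CH:7][C@@H:2](C)[N:5]=[N:6][CH2:9]1>>COc1ccccc1[C:4](/[CH:7]=[CH:2]/C)=[CH2:9].[N:5]#[N:6]`. The step drawn here, read from left to right, is a retro-Diels-Alder loss of dinitrogen from a 3,6-dihydropyridazine to a diene.

The left side is one molecule: a six-membered ring of four carbons and two neighbouring nitrogens, with one carbon-carbon double bond and one nitrogen-nitrogen double bond in it. The right side is two molecules: an open-chain diene and dinitrogen. C2-N5 breaks and C9-N6 breaks, and these two bonds are gone on the product side. With both of them cut, N5 and N6 stand apart from the carbon skeleton as dinitrogen, and N6-N5 rises to a triple bond. No two atoms that are unconnected on the left are bonded on the right: what is new on the product side is double bonds where single bonds were drawn. C2-C7 rises to a double bond, C4-C9 rises to a double bond, and C7-C4 drops to a single bond. The diene chain runs C9, C4, C7, C2. C2 carries a methyl group and one hydrogen, and in the ring it is a stereocentre; on the right that stereocentre is gone, and the C2-C7 double bond is drawn trans, with the methyl group opposite C4. C4 bears an ortho-methoxyphenyl group. C7 bears one hydrogen. C9 bears two hydrogens, a ring methylene on the left and a methylene end of the diene on the right.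

Everything here is at B3LYP-D3(BJ)/def2-SVP in the gas phase, the geometries and harmonic frequencies too; throughout this class one molecule becomes two; both reaction energies are differences between the separate, relaxed molecules of the two sides, product side less reactant side; free energies are for ideal gases at 298.15 K, each species at 1 atm. For this step the calculation gives a reaction energy of -29.2 kcal/mol in electronic energy and of -44.7 kcal/mol in free energy: its correction is -15.5 kcal/mol. -13.0 kcal/mol is the entropy term by itself: splitting one molecule into two trades vibration for translation and rotation; beside the entropy term stands -2.5 kcal/mol of zero-point energy and thermal enthalpy. Leaving the class aside and counting all 8,144 computed steps in which one molecule becomes two, none larger than 24 non-hydrogen atoms, the corrections centre on a median of -15.1 kcal/mol, with four in five between -17.1 kcal/mol and -13.3 kcal/mol; so a step of no known class is estimated by its electronic reaction energy less 15.1 kcal/mol, with 2.0 kcal/mol as the margin. That margin comes from the steps counted, most of which lose a small molecule, and does not hold for every class: many steps that split a molecule take off about 18 kcal/mol. In this class by itself 345 steps are counted: a median correction of -14.8 kcal/mol, with four in five from -15.4 kcal/mol to -14.1 kcal/mol; this step's own correction lies under that range. The reaction energy in free energy of a further step of this class is estimated by its electronic reaction energy less 14.8 kcal/mol, the margin being 0.7 kcal/mol, that range's farthest reach from its median; it is the correction's spread that the margin measures: how accurate the reaction energy is at this level is another matter. For this step the count of molecules alone leads to -44.3 kcal/mol, the calculation to -44.7 kcal/mol: a gap of 0.4 kcal/mol, inside the count's margin of 2.0 kcal/mol. By the class's rule the estimate is -29.2 kcal/mol less 14.8 kcal/mol, or -44.0 kcal/mol: a gap of 0.7 kcal/mol to the computed -44.7 kcal/mol, inside that rule's margin of 0.7 kcal/mol; here the coarser rule comes nearer; since the class's margin is the longer side of the class's range, a step beyond the end nearer the median can still lie inside that margin. This step's electronic reaction energy is better taken from ωB97M-V/def2-TZVP, which on the same geometries gives -34.4 kcal/mol.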